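The methylthio member: `[CH2:8]=[O+:7][O-:9].COC(=O)[C:6](SC)=[CH2:3]>>COC(=O)[C:6]1(SC)[CH2:8][O:7][O:9][CH2:3]1`. The fluoro member: `[CH2:8]=[O+:7][O-:9].COC(=O)[C:6](F)=[CH2:3]>>COC(=O)[C:6]1(F)[CH2:8][O:7][O:9][CH2:3]1`. Taken from left to right as drawn, the one reaction is a 1,3-dipolar cycloaddition of a carbonyl oxide to an alkene and so is the other.

Common to both reactions is the carbonyl oxide on the left-hand side, a chain of C8, O7 and O9 with a formal positive charge on O7 and a formal negative charge on O9. Beside it stands an alkene with the double bond C6-C3 and a methoxycarbonyl group on C6. The right-hand side of each reaction holds one molecule, built on a five-membered ring of three carbons and two oxygens. Around that ring the atoms run C6, C8, O7, O9, C3 and back to C6. The new bonds on the right-hand side are C8-C6 and O9-C3. C8-O7 drops to a single bond, C6-C3 drops to a single bond, and the formal charges on O7 and O9 are gone. The one group that is changed stands on C6: a methylthio group in the methylthio member, a fluoro group in the fluoro member. On the left-hand side it sits directly on C6, an atom of the double bond. On the right-hand side it sits on that same atom, now a ring atom bonded to C8 and C3, so on both sides the group is attached to an atom whose bonds change.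

The level B3LYP-D3(BJ)/def2-SVP and electronic energy are common to the four reaction energies; for both members the reaction energy is taken between the separate, relaxed molecules of the two sides, right-hand side less left-hand side; reaction energies are ranked with their signs, the more negative being the lower, and not ranked at 1.0 kcal/mol or less apart; reactants and products keep their gas-phase structures, and the solvent model is applied to these in a single-point calculation. In the gas phase the reaction energy of the methylthio member is -63.5 kcal/mol and that of the fluoro member -64.0 kcal/mol; neither is named as the lower, since 0.5 kcal/mol is too close to call. The methylthio member has a reaction energy of -57.9 kcal/mol in a conductor-like polarizable continuum model of acetonitrile, the fluoro member one of -60.1 kcal/mol: the fluoro member is lower in reaction energy by 2.2 kcal/mol. The difference, the fluoro member's reaction energy less the methylthio member's, is itself a reaction energy: that of a formal exchange, the fluoro member's reaction run forwards and the methylthio member's run backwards. From the gas phase to the conductor-like model of acetonitrile, +5.6 kcal/mol is the shift of the methylthio member's reaction energy and +3.9 kcal/mol that of the fluoro member's; with its sign, the difference is -0.5 kcal/mol before and -2.2 kcal/mol after the change, 1.7 kcal/mol apart. In this class, where 196 pairs of 175 reactions are counted, a pair's difference changes by a median of 0.6 kcal/mol, against 4.6 kcal/mol for a reaction energy alone, both as sizes; in eight pairs out of ten the change is 1.1 kcal/mol or less; of 136 pairs with a lower member in the gas phase, that member is still the lower in the conductor-like model of acetonitrile in 127, the other one in none, and the call is too close in 9; this pair was itself counted. Given a further pair from this class, estimate the difference in the conductor-like model of acetonitrile by the one in the gas phase; eight times out of ten the two lie within 1.1 kcal/mol; of the 136 ranked pairs the ranking survives in 127; single reaction energies are shifted at least twice as much, 4.6 kcal/mol against 0.6 kcal/mol in the median; whether the continuum model is right in itself, these counts do not say. This pair: a change of 1.7 kcal/mol in the difference, outside the 1.1 kcal/mol that covers eight pairs in ten; and a ranking is possible in the conductor-like model of acetonitrile (the fluoro member lower) but not in the gas phase.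

How often such an estimate holds was counted on some computed cases of the class; for further cases it may hold less often.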